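Propyne, `[CH:6]#[C:9]C`, has a methyl group on its internal alkyne carbon C9 and a hydrogen on the terminal carbon C6; the sulfenic acid `CC(C)[S:1][OH:5]` has an isopropyl group on S1, and its O5 carries H5. Drawn with labels, the reaction is `C[C:9]#[CH:6].CC(C)[S:1][OH:5]>>CC(C)[S@@:1]([C:9](C)=[CH2:6])=[O:5]`. As drawn, from left to right, this step is a syn addition of a sulfenic acid to an alkyne over five centres, giving the vinyl sulfoxide. O5-H5 breaks and H5 passes to C6, where C6-H5 forms. C9-S1 forms at the carbon that bears the methyl group. C6-C9, drawn triple in the alkyne, is drawn double in the product, in which C6 is a methylene end. The sulfur-oxygen bond, drawn single in the acid, is drawn double there, and S1, a stereocentre as drawn, now bears the isopropyl group, O5 and C9. Electronic energies in the gas phase, barriers from the separated molecules; both levels on geometries from B3LYP-D3(BJ)/def2-SVP. 8.4 kcal/mol at B3LYP-D3(BJ)/def2-SVP, 10.0 kcal/mol at B3LYP-D3(BJ)/def2-TZVP: this step's barrier moves by +1.6 kcal/mol between the two. The moves of 338 steps computed alike in its class have the median +1.7 kcal/mol; eight of ten are found in the span from +1.2 kcal/mol to +2.8 kcal/mol: this step lies inside that span. Take the barrier at B3LYP-D3(BJ)/def2-SVP of a next step computed alike and add the median of its class; the barrier at B3LYP-D3(BJ)/def2-TZVP should lie within 1.1 kcal/mol of that: in eight of ten cases or more a counted step stayed within the allowance. If nothing is added, this step's barrier at B3LYP-D3(BJ)/def2-SVP is 1.6 kcal/mol off the one at B3LYP-D3(BJ)/def2-TZVP; once the median is added the distance is 0.1 kcal/mol (the sum: 10.1 kcal/mol): within the allowance. The 338 steps counted include this step.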